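I start with the drawing: `O=[N+]([O-])c1ccc([C:8]#[CH:1])cc1.C[S:4][OH:7]>>C[S@:4]([C:8](c1ccc([N+](=O)[O-])cc1)=[CH2:1])=[O:7]`. C8 carries the benzene ring, and that ring has a nitro group para to the alkyne. C1 is the terminal alkyne carbon and carries one hydrogen. S4 carries a methyl group and O7. O7 carries H7. Partner A is `[CH:1]#[C:8]c1ccc([N+](=O)[O-])cc1`, which bears C1 and C8, and partner B is `C[S:4][OH:7]`, which bears S4, H7 and O7. The step drawn here, read from left to right, is a syn addition of a sulfenic acid to an alkyne over five centres, giving the vinyl sulfoxide.

Now I list the changes. C1-H7 forms. C8-S4 forms. O7-H7 breaks. C1-C8 is a triple bond on the left and a double bond on the right. C1 ends as a methylene end. C8 ends with the ring and S4 on it. O7 stays on S4 and ends with no hydrogen, and S4-O7 goes from a single bond to a double bond.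

So I have three drawn bond changes to place on one path. Is there an intermediate between the two sides, or one passage? Along the path the bonds change in one stage.

Next I go to the transition state. How long are the three bonds there? The optimised structure has 1.47 Å for C1-H7 and 2.39 Å for C8-S4 and 1.14 Å for O7-H7 at the transition state. I need the ends of the path for comparison. I take C1-H7 measuring 1.10 Å and C8-S4 measuring 1.84 Å at the product end of the path, and O7-H7 measuring 0.97 Å at the reactant end of the path.

Lengths alone leave me short of a measure of progress. I need bond orders for that, and bond orders are Wiberg bond orders in the IAO basis and charges are IAO charges, at B3LYP-D3(BJ)/def2-SVP. How far has each bond come? C1-H7 has made 36% of its change in bond order at the transition state. C8-S4 has made 44% of its change in bond order. O7-H7 has made 37% of its change in bond order. I also want one figure for the whole step, and the calculation has a synchronicity of 0.94 at the transition state. Where does that place the saddle point between the two sides? This is an early transition state.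

H7 has to pass from O7 to C1, so I check those two bonds as a pair. Along the path O7-H7 and C1-H7 change together.

Which partner gives electrons? Partner B has given up 0.20 e of charge at the transition state, and partner A has taken up 0.20 e of charge at the transition state. Which atoms carry that shift? I check C1 and S4, the atoms at the ends of the new bonds. For C1 I read C1 with a charge of -0.20 e at the reactant end of the path and C1 with a charge of -0.33 e at the transition state. For S4 I read S4 with a charge of 0.33 e at the reactant end of the path and S4 with a charge of 0.62 e at the transition state.

Now I turn to energy. Energies are given in electronic energy at ωB97M-V/def2-TZVP//B3LYP-D3(BJ)/def2-SVP in the gas phase and a barrier is counted from the separated molecules, unless something else is named. What does it cost to bend each partner into shape? The electronic distortion energy of partner B at B3LYP-D3(BJ)/def2-SVP in the gas phase, 16.9 kcal/mol, is smaller than that of partner A, 19.2 kcal/mol. Against that cost stands an electronic interaction energy of -30.0 kcal/mol between the two distorted partners at the transition state at B3LYP-D3(BJ)/def2-SVP in the gas phase.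

How high is the barrier? The calculation gives a barrier of 12.4 kcal/mol at ωB97M-V/def2-TZVP//B3LYP-D3(BJ)/def2-SVP in the gas phase, in electronic energy, above the separated molecules.

One question remains: where does the step end? It ends with a -31.2 kcal/mol reaction energy at ωB97M-V/def2-TZVP//B3LYP-D3(BJ)/def2-SVP in the gas phase, in electronic energy, between the separate, relaxed molecules of the two sides.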